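In `Cl[C:8]1=[CH:5][CH:12]=[CH:1][CH2:10][CH2:3]1.Cl[C:4]#[CH:2]>>Cl[c:8]1[cH:5][cH:12][cH:1][cH:10][cH:3]1.Cl[CH:4]=[CH2:2]` the bonds to be made are H10-C2 and H3-C4, and the bonds to be broken are H10-C10 and C3-H3. The step drawn here, read from left to right, is a transfer of two hydrogens from a cyclohexadiene to an alkyne, drawn as one step. The six-membered carbon ring of the cyclohexadiene runs C8, C5, C12, C1, C10, C3 and back to C8. Double bonds join C8 to C5 and C12 to C1, and chlorine sits on C8. C10 and C3 are neighbouring methylene carbons, each bearing two hydrogens, and of these H10 on C10 and H3 on C3 are the ones that leave. C3 is bonded to the chlorine-bearing C8, and C10 is bonded to C1. The alkyne is chloroethyne: C4 bears chlorine, C2 bears one hydrogen, and a triple bond joins them. H3 goes to the chlorine-bearing C4 and H10 goes to C2. The new ring is the benzene ring of chlorobenzene, in which C10-C3, C10-C1, C3-C8 and C5-C12 gain double-bond character, C8-C5 and C12-C1 give up double-bond character, and C10 and C3 bear one hydrogen each. The other product is chloroethene, with a double bond C2-C4; C4 bears chlorine and the former H3, and C2 bears the former H10 and its original hydrogen. Both barriers count from the separated molecules, at B3LYP-D3(BJ)/def2-SVP, with geometries and harmonic frequencies of that level, as ideal gases at 298.15 K and 1 atm each; in this class two molecules meet at the saddle point. To the electronic barrier are added the changes in zero-point energy and thermal enthalpy and the entropy term, which is minus the temperature times the change in entropy. In electronic energy the barrier is 21.7 kcal/mol, in free energy 29.5 kcal/mol: this step's correction comes to +7.8 kcal/mol. By itself the entropy term is +11.2 kcal/mol: two molecules that moved freely are one unit at the saddle point, and that motion is now vibration. +7.6 kcal/mol is the median correction over 46 of the class's steps, and +7.1 kcal/mol to +9.1 kcal/mol holds four in five of them; the step told here lies inside that range. An estimate for a further step of the class: its electronic barrier and 7.6 kcal/mol on top, give or take 1.5 kcal/mol; at least four counted steps in five bear that out. For this step the sum is 29.3 kcal/mol, the computed barrier 29.5 kcal/mol: a gap of 0.2 kcal/mol, inside the margin. On the same geometries the more reliable ωB97M-V/def2-TZVP gives this step an electronic barrier of 32.8 kcal/mol.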